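Which bonds between the labelled atoms have to be made, and which have to be broken, in `COC(=O)[C:8](C#N)=[N+:9]=[N-:5].C/[N:4]=[CH:2]/CC(F)F>>COC(=O)[C@@:8]1(C#N)[N:9]=[N:5][N:4](C)[C@@H:2]1CC(F)F`?

As drawn, from left to right, this step is a 1,3-dipolar cycloaddition of a diazo compound to an imine.

What are the two molecules on the left? One is the diazo compound, in which C8 is joined to the chain N9-N5, with a formal positive charge on N9 and a formal negative charge on N5. The other is the imine, with a double bond between C2 and N4.

Which bonds are new, and which are gone? Two bonds form. C8-C2 is a new bond between the diazo carbon and the imine carbon, and N5-N4 is a new bond between the end nitrogen of the diazo chain and the imine nitrogen. No pair of atoms bonded on the left stands apart on the right. C8-N9 drops to a single bond, and C2-N4 drops to a single bond.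

What stands on the right? A single neutral molecule, with a five-membered ring made of C8, N9, N5, N4 and C2. The formal charges on N9 and N5 are gone.

What sits at the reacting atoms? C8 bears a methyl ester group and a cyano group. C2 bears a hydrogen and a methylene group that leads on to a carbon with two fluorine atoms. N4 bears a methyl group. In the imine as drawn, this methyl group and the chain on C2 stand on opposite sides of C2-N4. In the ring, C8 and C2 are both drawn as stereocentres, each with its configuration specified.

The class is one in which two molecules become one; for both reaction energies the reactant side's energy is taken off the product side's: a difference between the separate, relaxed molecules of the two sides; the level is B3LYP-D3(BJ)/def2-SVP in the gas phase, for geometries and harmonic frequencies too; 298.15 K, every species an ideal gas at 1 atm.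

This step's reaction energy: -17.4 kcal/mol in electronic energy, 0.1 kcal/mol in free energy; the correction is +17.5 kcal/mol.

By itself the entropy term is +14.5 kcal/mol: of two molecules' translation and rotation only one molecule's is left in the product; the remaining +3.0 kcal/mol of the correction comes from zero-point energy and thermal enthalpy.

Over 22,021 computed steps of every class in which two molecules become one (up to 28 non-hydrogen atoms), the median of the corrections is +18.1 kcal/mol and four in five fall between +16.1 kcal/mol and +19.7 kcal/mol; a step of an unknown class can go by this: add 18.1 kcal/mol to its electronic reaction energy, give or take 2.0 kcal/mol. That count is mostly of cycloadditions, though, and a whole class of any kind can lie outside its margin, often at about 15 kcal/mol.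

Within the class, over 68 counted steps, the correction has its median at +18.6 kcal/mol; +17.5 kcal/mol to +19.5 kcal/mol holds four of five; this step lies at the lower end of that range.

The class's rule gives a further step's reaction energy in free energy as its electronic reaction energy plus 18.6 kcal/mol, give or take 1.1 kcal/mol, that range's farthest reach from its median; both margins are on the correction between the two kinds of energy, neither on the level's own error.

On this step, by the count of molecules alone, -17.4 kcal/mol plus 18.1 kcal/mol gives 0.7 kcal/mol, 0.6 kcal/mol from the computed 0.1 kcal/mol: inside the count's margin of 2.0 kcal/mol.

By the class's rule the estimate is -17.4 kcal/mol plus 18.6 kcal/mol, or 1.2 kcal/mol: a gap of 1.1 kcal/mol to the computed 0.1 kcal/mol, inside that rule's margin of 1.1 kcal/mol; of the two the rule by the count of molecules lands nearer.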